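What bonds change in the step `C/[N:8]=[N+:1](\C)[N-:6]C(=O)C(F)(F)F.N#C[C:9](C#N)=[CH2:5]>>C[N:8]1[N:1](C)[N:6](C(=O)C(F)(F)F)[CH2:5][C:9]1(C#N)C#N`, and how high is its barrier in each setting computed?

At the saddle point five atoms make up the ring in which the bonds change: N8, N1 and N6 of the nitrogen partner, and C9 and C5 of the carbon partner. The nitrogen partner is an open chain of three nitrogens. N8 stands at one end, with a methyl group and a double bond to N1. N1 stands in the middle, with the second methyl group and a formal positive charge. N6 stands at the other end, with a formal negative charge and a trifluoroacetyl group on it. The carbon partner has one carbon-carbon double bond, C9-C5. C5 is a methylene end, and C9 carries two cyano groups.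

The product as drawn links the two ends of the chain to the two carbons of that double bond: N8 to C9, the carbon with the cyano groups, and N6 to C5, the methylene end. Two bonds form in this step: N8-C9 and N6-C5. N8-N1 drops to a single bond, and C9-C5 drops to a single bond. The formal charges on N1 and N6 are absent from the product, where each of the three nitrogens is neutral and carries three single bonds. The two methyl groups, the trifluoroacetyl group and the two cyano groups stay on their atoms and end up as substituents of the new ring. That ring, as drawn in the product, has five members, three adjacent nitrogens and two carbons, in the sequence N8, N1, N6, C5, C9. What does it take to reach the saddle point of this step?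

Energies are electronic, at B3LYP-D3(BJ)/def2-SVP; the barrier is counted from the complex of the two partners; each number in a solvent rests on single points at the gas-phase geometries and is set against the gas phase; 0.5 kcal/mol or less counts as about the same. The calculation gives the step a barrier of 6.9 kcal/mol in the gas phase. The conductor-like model lowers the barrier by 2.6 kcal/mol in acetonitrile and lowers it by 1.3 kcal/mol in toluene. SMD lowers the barrier by 3.2 kcal/mol in acetonitrile and lowers it by 1.7 kcal/mol in toluene. For acetonitrile SMD leaves the barrier 0.6 kcal/mol below the conductor-like model's, the larger of the two gaps between the models. The charges are IAO charges. The labelled atoms are N8, N1 and N6 of the nitrogen chain and C9 and C5 of the carbon partner; at them N8-C9 forms, N6-C5 forms, N8-N1 drops to a single bond, C9-C5 drops to a single bond, and N1-N6 is drawn single on both sides. At the transition state the labelled atoms bear 0.21 e less charge, signs aside, than at the reactant end of the path. Of every 100 steps computed alike whose labelled atoms bear over 0.10 e less charge, signs aside, at the transition state, acetonitrile in the conductor-like model lowers the barrier in 31, leaves it about the same in 35 and raises it in 34: this step is one of the 31 with the lower barrier; in SMD acetonitrile lowers this step's barrier.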